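The forecaster thought first of a methyl group that hops from one atom to its neighbour. Let us put the structures on the board and go along with that. The reactant is `C=C(N)[N+:9](N)([O-:5])[CH3:3]`: N9 carries a formal positive charge and four partners, namely the methyl carbon C3, the oxide oxygen O5 with its formal negative charge, an amino group, and the carbon of the alkene that bears a second amino group. The product is `C=C(N)[N:9](N)[O:5][CH3:3]`, where both formal charges are gone and the methyl group stands on oxygen. Reading one drawing against the other, C3-N9 breaks and C3-O5 forms, while N9 and O5 stay joined to each other in both drawings.

The forecaster pictured the methyl carbon bridging N9 and O5 at the saddle point, and it reasoned that the carbon should stand about equally distant from both. It expected C3-N9 to be stretched there but still intact, and it expected C3-O5 to be of like length. The forecaster argued that a shift of this kind should be costly, since the migrating carbon would have to keep partial bonding to both ends with poor overlap toward oxygen. It thought that a methyl group should be a reluctant migrant, since it could stabilise neither positive nor negative character in transit. In the forecaster's view the donor groups on N9 would leave that nitrogen with little urge to let the methyl group go. The forecaster reasoned that the removal of the charge separation should release energy, and that this should pull the barrier down somewhat. The forecaster concluded that the transition state would be central.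

Now we turn to the optimised geometries, and we take the breaking bond as our starting point. The reactant minimum has C3-N9 measuring 1.50 Å at the reactant end of the path, and at the saddle point we find C3-N9 measuring 1.81 Å at the transition state. On this distance, the forecast of 1.98 Å for C3-N9 came out 0.17 Å too long. For the new bond the saddle point shows C3-O5 measuring 1.89 Å, on the way to C3-O5 measuring 1.41 Å at the product end of the path. The blind forecast of 2.02 Å for C3-O5 at the transition state came out 0.13 Å too long, which counts as a hit.

The vibration that carries the system across comes out as a single imaginary frequency of 876i cm-1. Within that motion, C3-O5 makes up 53% of the stretching of the two forming and breaking bonds in the imaginary mode, and C3-N9 makes up 47% of the stretching of the two forming and breaking bonds in the imaginary mode. As to the course of the whole event, the path runs in one stage.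

Next we ask how much bonding the methyl carbon keeps in transit. A word on definitions: the bond orders are of Wiberg's kind, in the IAO basis and the charges are IAO charges, at B3LYP-D3(BJ)/def2-SVP. The saddle point has C3-N9 with a bond order of 0.48 at the transition state and C3-O5 with a bond order of 0.39. In terms of progress, C3-N9 has covered 48% of the way to its product bond order, and C3-O5 has covered 37% of the way to its product bond order. Over both bonds, the two forming and breaking bonds have made 42% of their change in bond order on average. Where the saddle point lies along the path: the blind forecast that the transition state would be central holds: the transition state is central.

The charges can be followed atom by atom. On nitrogen we go from a charge of 0.35 e on N9 at the reactant end of the path to a charge of 0.15 e on N9 at the transition state. Oxygen goes from a charge of -0.67 e on O5 at the reactant end of the path to a charge of -0.58 e on O5 at the transition state. The methyl carbon goes from a charge of -0.28 e on C3 at the reactant end of the path to a charge of -0.15 e on C3 at the transition state.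

That leaves the energies, and here our convention: energies are given in electronic energy at ωB97M-V/def2-TZVP//B3LYP-D3(BJ)/def2-SVP in the gas phase, unless something else is named, and a barrier is counted from the minimum at the reactant end of the path. Between the two ends the computation yields a reaction energy of -10.1 kcal/mol in electronic energy between the minima at the two ends of the path at ωB97M-V/def2-TZVP//B3LYP-D3(BJ)/def2-SVP in the gas phase. The climb to the bridged arrangement is a barrier in electronic energy above the minimum at the reactant end of the path at ωB97M-V/def2-TZVP//B3LYP-D3(BJ)/def2-SVP in the gas phase that comes to 61.1 kcal/mol. Against that figure, the blind forecast of 45.0 kcal/mol for the barrier in electronic energy above the minimum at the reactant end of the path at ωB97M-V/def2-TZVP//B3LYP-D3(BJ)/def2-SVP in the gas phase came out 16.1 kcal/mol too low.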